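Student: If a paper quotes one barrier for this cycloaddition, how far does that number depend on the level it was obtained at?

Tutor: Let us begin with the molecules as drawn. The one partner is `C/[CH:6]=[N+:3](/C)[O-:7]`. Its carbon C6 carries a methyl group and a hydrogen and is doubly bonded to N3; N3 bears a formal positive charge and a methyl group of its own, and it is bonded to O7, which bears the formal negative charge. The other partner is `C1[CH:1]=[CH:9]1`, a ring of three carbons in which C1 and C9 share the double bond and are both tied to the same methylene carbon. In the product `C[C@@H:6]1[N:3](C)[O:7][C@H:9]2C[C@@H:1]12` two new bonds are present: C6-C1 forms and O7-C9 forms. C6-N3 drops to a single bond, and C1-C9 drops to a single bond. The small carbon ring is still there in the product, now sharing an edge with the new heterocycle. At the saddle point the reacting atoms form a ring of five atoms, and the approach is endo.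

The geometries were all optimised at B3LYP-D3(BJ)/def2-SVP; the other levels are single points on them. A convention is needed now: unless something else is named, an energy here is an electronic energy at B3LYP-D3(BJ)/def2-SVP in the gas phase, and a barrier is counted from the separated molecules. How high is the climb at the geometry's own level? There the saddle point stands at a barrier in electronic energy above the separated molecules at B3LYP-D3(BJ)/def2-SVP in the gas phase that comes to 4.3 kcal/mol. What is released by the time the product is reached? The answer is a reaction energy in electronic energy between the separate, relaxed molecules of the two sides at B3LYP-D3(BJ)/def2-SVP in the gas phase that comes to -52.1 kcal/mol.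

What do the other levels say of the same saddle point? I take them by name, one at a time. With the next one we have a barrier in electronic energy above the separated molecules at M06-2X/def2-TZVP//B3LYP-D3(BJ)/def2-SVP in the gas phase that comes to 10.0 kcal/mol. Against the starting value, in electronic energy in the gas phase, the change from B3LYP-D3(BJ)/def2-SVP to M06-2X/def2-TZVP//B3LYP-D3(BJ)/def2-SVP raises the barrier, counted from the separated molecules, by 5.6 kcal/mol. Its companion for the whole reaction is a reaction energy in electronic energy between the separate, relaxed molecules of the two sides at M06-2X/def2-TZVP//B3LYP-D3(BJ)/def2-SVP in the gas phase that comes to -52.7 kcal/mol.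

The third level yields a barrier in electronic energy above the separated molecules at PBE0-D3(BJ)/def2-TZVP//B3LYP-D3(BJ)/def2-SVP in the gas phase that comes to 7.2 kcal/mol. Here, in electronic energy in the gas phase, the change from B3LYP-D3(BJ)/def2-SVP to PBE0-D3(BJ)/def2-TZVP//B3LYP-D3(BJ)/def2-SVP raises the barrier, counted from the separated molecules, by 2.9 kcal/mol. The product side comes with a reaction energy in electronic energy between the separate, relaxed molecules of the two sides at PBE0-D3(BJ)/def2-TZVP//B3LYP-D3(BJ)/def2-SVP in the gas phase that comes to -54.4 kcal/mol.

The remaining level returns a barrier in electronic energy above the separated molecules at ωB97X-D/def2-SVP//B3LYP-D3(BJ)/def2-SVP in the gas phase that comes to 6.9 kcal/mol, beside a reaction energy in electronic energy between the separate, relaxed molecules of the two sides at ωB97X-D/def2-SVP//B3LYP-D3(BJ)/def2-SVP in the gas phase that comes to -58.5 kcal/mol. For this one, in electronic energy in the gas phase, the change from B3LYP-D3(BJ)/def2-SVP to ωB97X-D/def2-SVP//B3LYP-D3(BJ)/def2-SVP raises the barrier, counted from the separated molecules, by 2.5 kcal/mol.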